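`C[CH2:7][OH:4].FC(F)[C:5](c1ccco1)=[O:1]`

What is the barrier of this step, and from where and at which level is it counted? In ethanol, C7 carries a methyl group, O4 and H7, and O4 bears H4. In the ketone, C5 carries a furan ring and a difluoromethyl group and is doubly bonded to O1. The reaction as drawn is `C[CH2:7][OH:4].FC(F)[C:5](c1ccco1)=[O:1]>>C[CH:7]=[O:4].FC(F)[C@H:5](c1ccco1)[OH:1]`. H7 passes from C7 to C5, and H4 passes from O4 to O1. H7-C5 and H4-O1 form; H7-C7 and O4-H4 break. C5-O1 drops to a single bond and C7-O4 rises to a double bond. The step drawn here, read from left to right, is an uncatalysed transfer of two hydrogens from an alcohol to a carbonyl group.

The forecaster reasoned that the two hydrogens must move essentially synchronously with no catalyst present. It argued that the carbon-hydrogen bond at C7 must stretch far for the hydride to reach C5. The difluoromethyl group should make C5 electron-poor and ease the delivery of the hydride. The furan ring should offset this only somewhat through its conjugation with the carbonyl group. The forecaster expected a barrier lowered a little by the electron-poor carbonyl group. On the energy balance, the forecaster judged that forming acetaldehyde from ethanol should cost energy. It reasoned that the ketone should be destabilised by the two fluorines. It expected the activation by fluorine to outweigh that cost and the exchange to run downhill.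

As to the energies, unless something else is named, barriers are counted from the separated molecules and given in electronic energy, in the gas phase, at ωB97M-V/def2-TZVP//B3LYP-D3(BJ)/def2-SVP. The calculation gives a 28.5 kcal/mol barrier in electronic energy above the separated molecules at ωB97M-V/def2-TZVP//B3LYP-D3(BJ)/def2-SVP in the gas phase. On the height of that climb, the blind forecast of 42.0 kcal/mol for the barrier in electronic energy above the separated molecules at ωB97M-V/def2-TZVP//B3LYP-D3(BJ)/def2-SVP in the gas phase came out 13.5 kcal/mol too high.

The same saddle point also has a 35.7 kcal/mol barrier in electronic energy above the complex of the two partners at ωB97M-V/def2-TZVP//B3LYP-D3(BJ)/def2-SVP in the gas phase. The distance between these two zeros can also be stated at the level of the geometries. There the saddle point has a 19.9 kcal/mol barrier in electronic energy above the separated molecules at B3LYP-D3(BJ)/def2-SVP in the gas phase. Counted from the complex of the two partners the barrier in electronic energy at B3LYP-D3(BJ)/def2-SVP in the gas phase is 12.6 kcal/mol higher than counted from the separated molecules. One caution: in a basis of this size each partner borrows the other's basis functions once the two are close, which lowers the complex and the transition state by a few kcal/mol against the separated molecules (basis-set superposition).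

Next, the same geometries go to other levels. On the geometries optimised at B3LYP-D3(BJ)/def2-SVP, the saddle point's and those of the minima on both sides, the barrier in electronic energy above the separated molecules in the gas phase comes to 19.9 kcal/mol at B3LYP-D3(BJ)/def2-SVP, 27.7 kcal/mol at M06-2X/6-311+G(d,p), 22.5 kcal/mol at PBE0-D3(BJ)/def2-TZVP and 28.5 kcal/mol at ωB97M-V/def2-TZVP. Each shift is taken against the geometry's own level. In electronic energy in the gas phase, the change from B3LYP-D3(BJ)/def2-SVP to M06-2X/6-311+G(d,p)//B3LYP-D3(BJ)/def2-SVP raises the barrier, counted from the separated molecules, by 7.8 kcal/mol. In electronic energy in the gas phase, the change from B3LYP-D3(BJ)/def2-SVP to PBE0-D3(BJ)/def2-TZVP//B3LYP-D3(BJ)/def2-SVP raises the barrier, counted from the separated molecules, by 2.6 kcal/mol.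

Last come the continuum models of two solvents. At B3LYP-D3(BJ)/def2-SVP, in electronic energy, a conductor-like polarizable continuum model of acetonitrile in place of the gas phase raises the barrier, counted from the separated molecules, by 2.5 kcal/mol, and at B3LYP-D3(BJ)/def2-SVP, in electronic energy, the SMD (solvation model based on density) continuum model of acetonitrile in place of the gas phase raises the barrier, counted from the separated molecules, by 1.6 kcal/mol. For the other solvent, at B3LYP-D3(BJ)/def2-SVP, in electronic energy, a conductor-like polarizable continuum model of toluene in place of the gas phase raises the barrier, counted from the separated molecules, by 1.4 kcal/mol, and at B3LYP-D3(BJ)/def2-SVP, in electronic energy, the SMD (solvation model based on density) continuum model of toluene in place of the gas phase raises the barrier, counted from the separated molecules, by 1.1 kcal/mol.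

Where does the step lead? The path has a reaction energy that comes to -1.4 kcal/mol in electronic energy between the minima at the two ends of the path at B3LYP-D3(BJ)/def2-SVP in the gas phase. The same path shows a reaction energy that comes to -4.2 kcal/mol in electronic energy between the minima at the two ends of the path at ωB97M-V/def2-TZVP//B3LYP-D3(BJ)/def2-SVP in the gas phase. The two sides have a reaction energy that comes to -1.8 kcal/mol in electronic energy between the separate, relaxed molecules of the two sides at ωB97M-V/def2-TZVP//B3LYP-D3(BJ)/def2-SVP in the gas phase. The blind forecast of -5.0 kcal/mol for the reaction energy in electronic energy between the separate, relaxed molecules of the two sides at ωB97M-V/def2-TZVP//B3LYP-D3(BJ)/def2-SVP in the gas phase came out 3.2 kcal/mol too low.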